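Start with the groups on the reacting atoms, as you can read them from the drawing: `C[N+:7]([C-:2](C1CCC1)[CH:6]=[CH2:3])=[CH2:8]>>C[N:7]1[C:2](C2CCC2)=[CH:6][CH2:3][CH2:8]1`. As drawn, from left to right, this step is a 1,5-electrocyclisation of a C-vinyl azomethine ylide. What does the left side hold? N7 carries a methyl group and the positive formal charge, and it is double-bonded to C8, a methylene end. C2, bonded to N7, carries the negative formal charge, a cyclobutyl group and a vinyl group, whose inner carbon is C6 and whose methylene end is C3. Which bond is new? C8-C3 forms, and it joins the two methylene ends. What becomes of the two double bonds on the left? N7-C8 drops to a single bond, and C6-C3 drops to a single bond. C2-C6 rises to a double bond. And the formal charges? Neither N7 nor C2 bears one on the right. What ring do you have there? The ring of the product has five atoms: N7, C2, C6, C3 and C8. Barriers are told in electronic energy, at B3LYP-D3(BJ)/def2-SVP; nothing was optimised in a solvent model: the gas-phase geometries are kept, and the energy in such a model is computed on them as they are; as its zero a barrier has the reactant at its lowest located minimum. The barrier of this step is 9.5 kcal/mol in a conductor-like polarizable continuum model of acetonitrile, 9.2 kcal/mol in the SMD (solvation model based on density) continuum model of acetonitrile: a change of -0.3 kcal/mol. Taking the 169 counted steps of the class together, eight of ten shifts lie from -0.6 kcal/mol to -0.3 kcal/mol, around a median of -0.5 kcal/mol; this step belongs to those counted and lies at the upper edge of that span. With a further step of the class in view, the class's rule gives that step's barrier in the SMD model of acetonitrile as the one in the conductor-like model of acetonitrile less 0.5 kcal/mol, plus or minus 0.2 kcal/mol (so far does the span reach from its median); the margin takes up the spread of the shift: how near a continuum model comes to a real solvent is another matter. Taking this step as the case, 9.5 kcal/mol less 0.5 kcal/mol is 9.0 kcal/mol; computed in the SMD model of acetonitrile, the barrier is 9.2 kcal/mol, and that leaves 0.2 kcal/mol, inside the margin; with nothing taken off the gap would be 0.3 kcal/mol.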